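`CCO[C:1](=[CH2:3])[N-:8][N+:4]#[C:2]c1ccccc1`

Let us start at the board with the left-hand structure and read off what sits where. C1 carries an ethoxy group and is joined by a double bond to C3, a methylene end. The same C1 is also bonded to N8, which wears a minus sign in the drawing. N8 is bonded to N4, which wears a plus sign, and N4 is triply bonded to C2. C2 carries the phenyl group. We therefore have an open chain of five atoms, running C3, C1, N8, N4, C2, with the methylene carbon at one terminus and the phenyl-bearing carbon at the other. The ethoxy group sits next to C3, and the phenyl group sits on the other terminus itself.

Here is the change we are writing down: `CCO[C:1](=[CH2:3])[N-:8][N+:4]#[C:2]c1ccccc1>>CCO[C:1]1=[N:8][N:4]=[C:2](c2ccccc2)[CH2:3]1`. As drawn, from left to right, this step is a 1,5-electrocyclisation of an N-vinyl nitrile imine.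

The drawn product has a five-membered ring and shows no plus or minus signs. Reading the two sides against each other, C2-C3 is the new bond, and it closes the ring. C1-C3 drops to a single bond, N8-C1 rises to a double bond, and C2-N4 is drawn triple on the left and double on the right. The ethoxy group stays on C1 and the phenyl group stays on C2.

We fix our terms now, ahead of the walk along the path. What follows is electronic energy at B3LYP-D3(BJ)/def2-SVP in the gas phase wherever nothing else is named, with each barrier counted from the minimum at the reactant end of the path. The bond orders are of Wiberg's kind, in the IAO basis.

We keep our eyes on C2-C3, the bond that has to form. At 24% of the stretch of the path in which the bonds change the electronic energy at B3LYP-D3(BJ)/def2-SVP in the gas phase is 13.3 kcal/mol above the minimum at the reactant end of the path, with C2-C3 at 2.54 Å (bond order 0.24).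

Where does the transition state lie? The transition state lies at 29% of the stretch of the path in which the bonds change.

How high is the climb to it? The calculation gives a 13.5 kcal/mol barrier in electronic energy above the minimum at the reactant end of the path at B3LYP-D3(BJ)/def2-SVP in the gas phase. Beside that figure stands an 11.1 kcal/mol barrier in electronic energy above the minimum at the reactant end of the path at ωB97M-V/def2-TZVP//B3LYP-D3(BJ)/def2-SVP in the gas phase.

How far has the bond change come at the transition state? Judged by how far the bond change has come at the transition state, 24% (under 40% early, over 60% late), the transition state is early; the per cent of the stretch says where it lies on the way, which is another measure. Along the path the bonds change in one stage.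

Where on the path is C2-C3 half changed? C2-C3 is half changed at 49% of the stretch of the path in which the bonds change.

We return to C2-C3, the bond that closes the ring. At 95% of the stretch of the path in which the bonds change the electronic energy at B3LYP-D3(BJ)/def2-SVP in the gas phase is 25.4 kcal/mol below the minimum at the reactant end of the path, with C2-C3 at 1.70 Å (bond order 0.94).

At 95% of that stretch the path is not yet at its end: the energy there lies 20.3 kcal/mol above the minimum at the product end of the path. The calculation gives a -45.7 kcal/mol reaction energy in electronic energy between the minima at the two ends of the path at B3LYP-D3(BJ)/def2-SVP in the gas phase. B3LYP-D3(BJ)/def2-SVP puts this step's reaction energy too high: on the same geometries ωB97M-V/def2-TZVP gives -56.5 kcal/mol.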